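`C[C:4]#[N+:3][C-:5](c1c(F)c(F)c(F)c(F)c1F)[CH:8]=[CH2:6]>>C[C:4]1=[N:3][C:5](c2c(F)c(F)c(F)c(F)c2F)=[CH:8][CH2:6]1`

`CO[C-:5]([CH:8]=[CH2:6])[N+:3]#[C:4]C>>CO[C:5]1=[CH:8][CH2:6][C:4](C)=[N:3]1`

The two reactions drawn here belong to one class: read from left to right, each is a 1,5-electrocyclisation of a C-vinyl nitrile ylide.

What stays the same in the pentafluorophenyl member and the methoxy member is the reacting chain of five atoms: C4, N3, C5, C8 and C6. In each reactant C4 carries a methyl group and is joined by a triple bond to N3, which bears the formal positive charge. N3 is bonded to C5, which bears the formal negative charge and carries a vinyl group, with C8 as its inner carbon and C6 as its methylene end. The reaction joins the two ends of this chain: the C4-C6 bond forms, and it is the one new bond in each reaction. No bond breaks. C5-C8 rises to a double bond and C8-C6 drops to a single bond. As drawn, the link between C4 and N3 is a triple bond on the left and a double bond on the right.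

The one group that is changed stands on C5: a pentafluorophenyl ring, bound through a ring carbon, in the pentafluorophenyl member, and a methoxy group, bound through its oxygen, in the methoxy member. C5 is neither end of the new bond: N3 stands between C5 and C4, and C8 stands between C5 and C6. Each product is a neutral five-membered ring of four carbons and one nitrogen. In it, C6 is the methylene between C4 and C8, and the changed group stands on a carbon of the ring's carbon-carbon double bond.

Either member's barrier starts from the reactant at its lowest located minimum; gaps of 1.0 kcal/mol or less are left uncalled; all barriers here come from one level, B3LYP-D3(BJ)/def2-SVP, in the gas phase; one set of geometries, from B3LYP-D3(BJ)/def2-SVP, serves both kinds of energy, and the harmonic frequencies come from there too; for the free energies every molecule counts as an ideal gas at 1 atm and 298.15 K.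

In electronic energy, the pentafluorophenyl member has a barrier of 11.4 kcal/mol and the methoxy member one of 10.1 kcal/mol: the methoxy member has the lower barrier, by 1.3 kcal/mol.

For the pentafluorophenyl member the barrier in free energy is 12.0 kcal/mol, for the methoxy member it is 11.1 kcal/mol: 0.9 kcal/mol apart, and so too close to call.

With the change of the kind of energy the pentafluorophenyl member's barrier moves by +0.6 kcal/mol and the methoxy member's by +1.0 kcal/mol; with its sign, as the methoxy member's barrier less the pentafluorophenyl member's, the gap reads -1.3 kcal/mol and then -0.9 kcal/mol: a move of 0.4 kcal/mol.

Among 121 counted pairs that 108 reactions of the class form, a gap moves by 0.4 kcal/mol in the median where a barrier moves by 0.8 kcal/mol (sizes alone), and by 1.1 kcal/mol or less in eight pairs of ten; of the 58 pairs with a called gap in electronic energy the order is the same in free energy for 43, the other way round for 1 and too close to call for 14; this pair is one of those counted.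

For a further pair of this class, what the gap is in electronic energy serves as the estimate in free energy, and eight of ten stay within 1.1 kcal/mol of that; a single barrier is another matter: its median move, 0.8 kcal/mol, is at least twice the gap's, 0.4 kcal/mol; how true the harmonic treatment is lies outside these numbers.

Here the gap moves by 0.4 kcal/mol, which is within the allowance of 1.1 kcal/mol; and the order that is called in electronic energy cannot be called in free energy.

How often such an estimate holds was counted on some computed cases of the class; for further cases it may hold less often.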